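Notes to self on the ring opening `C[C:9]1(N)[CH:6]=[N:3][CH:8]=[CH:4]1>>C/[C:9](N)=[CH:4]\[CH:8]=[N+:3]=[CH-:6]`.

Start with what the drawing of `C[C:9]1(N)[CH:6]=[N:3][CH:8]=[CH:4]1` shows. C9 is the only saturated ring atom, and it carries a methyl group and an amino group. Its two ring neighbours are C6 and C4. C6 is doubly bonded to N3, N3 is singly bonded to C8, and C8 is doubly bonded to C4. The ring as drawn has five members, and each of the carbons C6, C8 and C4 carries one hydrogen.

Now the product `C/[C:9](N)=[CH:4]\[CH:8]=[N+:3]=[CH-:6]`. It is an open chain. C9-C6 breaks, and that is the only bond that is lost; none forms. C9-C4 rises to a double bond, C4-C8 drops to a single bond, and C8-N3 rises to a double bond. C9 keeps its methyl and amino groups. N3 is drawn with a positive formal charge and the terminal C6 with a negative one. At the saddle point the reacting atoms form a ring of five atoms.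

The saddle point and the minima on both sides of it were optimised at B3LYP-D3(BJ)/def2-SVP; every other level is a single point on those geometries. Two things are open. How high is the climb to the saddle point? And how much does that number move when the level is changed?

Convention before any number: energies are given in electronic energy at B3LYP-D3(BJ)/def2-SVP in the gas phase, unless something else is named, and a barrier is counted from the minimum at the reactant end of the path.

Shifts come ahead of the barriers. I begin with the level that keeps the basis set of the geometry: in electronic energy in the gas phase, the change from B3LYP-D3(BJ)/def2-SVP to B3LYP/def2-SVP//B3LYP-D3(BJ)/def2-SVP moves the barrier, counted from the minimum at the reactant end of the path, by 0.2 kcal/mol, which counts as about the same. Next is the change to another level with another basis set: in electronic energy in the gas phase, the change from B3LYP-D3(BJ)/def2-SVP to M06-2X/def2-TZVP//B3LYP-D3(BJ)/def2-SVP raises the barrier, counted from the minimum at the reactant end of the path, by 7.4 kcal/mol. For the remaining level, in electronic energy in the gas phase, the change from B3LYP-D3(BJ)/def2-SVP to ωB97M-V/def2-TZVP//B3LYP-D3(BJ)/def2-SVP raises the barrier, counted from the minimum at the reactant end of the path, by 8.7 kcal/mol.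

Then the barriers themselves, in the same order of levels: on the geometries optimised at B3LYP-D3(BJ)/def2-SVP, the saddle point's and those of the minima on both sides, the barrier in electronic energy above the minimum at the reactant end of the path in the gas phase comes to 45.0 kcal/mol at B3LYP-D3(BJ)/def2-SVP, 45.1 kcal/mol at B3LYP/def2-SVP, 52.4 kcal/mol at M06-2X/def2-TZVP and 53.7 kcal/mol at ωB97M-V/def2-TZVP.

The reaction energies get a paragraph of their own. The calculation gives a reaction energy in electronic energy between the minima at the two ends of the path at B3LYP-D3(BJ)/def2-SVP in the gas phase that comes to 28.7 kcal/mol. The single point that comes next has a reaction energy in electronic energy between the minima at the two ends of the path at B3LYP/def2-SVP//B3LYP-D3(BJ)/def2-SVP in the gas phase that comes to 27.3 kcal/mol. After it stands a reaction energy in electronic energy between the minima at the two ends of the path at M06-2X/def2-TZVP//B3LYP-D3(BJ)/def2-SVP in the gas phase that comes to 36.1 kcal/mol. The list closes with a reaction energy in electronic energy between the minima at the two ends of the path at ωB97M-V/def2-TZVP//B3LYP-D3(BJ)/def2-SVP in the gas phase that comes to 40.2 kcal/mol.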